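Read as drawn, `c1cc(C2OCCO2)cc([C:2]2=[CH:4][C:10](=[O:6])[C:1](=[O:7])[O:3]2)c1>>c1cc(C2OCCO2)cc([C:2]([CH:4]=[C:10]=[O:6])=[O:3])c1.[C-:1]#[O+:7]` puts an aryl group on C2, one hydrogen on C4, and a carbonyl oxygen on each of C10 and C1: O6 on C10, O7 on C1. The reactant is built on a five-membered ring of one oxygen and four carbons. Within that ring, O3 links C2 to C1, C2 is doubly bonded to C4, and C10 and C1 are adjacent carbonyl carbons. C1 is bonded to O3, C10 and O7, and nothing else is bonded to it. C2 is the one reacting atom that bears a carbon substituent outside the ring. That substituent is a benzene ring joined to C2 through one ring carbon; meta to that carbon stands a dioxolane ring, a cyclic acetal attached through the carbon between its two oxygens. No bond of the benzene ring or of the dioxolane ring changes in this step.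

As drawn, from left to right, this step is a loss of carbon monoxide from a furan-2,3-dione to an alpha-oxoketene.

Two bonds break, O3-C1 and C1-C10, and both are bonds to the same carbon. No new bond joins atoms that were apart in the reactant. The drawing fixes which bonds change; it gives no measure of how each has changed at any point between the ends. C1 departs with O7, and the pair is drawn as carbon monoxide, with a triple bond between C1 and O7 in place of the ring carbonyl's double bond and with formal charges on both atoms, negative on C1 and positive on O7. In the remaining fragment O3-C2 rises to a double bond, which gives a ketone whose carbonyl carbon C2 still bears the aryl group. C4-C2 drops to a single bond, and C10-C4 rises to a double bond. The ring that held O3 is absent from both products. In the larger product C10 is the ketene carbon, bonded to both C4 and O6, and C4, with its hydrogen, links C10 to the ketone carbon C2.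

A bond's progress is the share made of its change in Wiberg bond order from end to end of the path; the energies, electronic, in the gas phase, at B3LYP-D3(BJ)/def2-SVP, count from the minimum at the reactant end of the path. The step has a barrier of 28.5 kcal/mol and a reaction energy of +19.2 kcal/mol. At the saddle point O3-C1 measures 2.07 Å (bond order 0.25) and C1-C10 measures 2.08 Å (bond order 0.36). On the mean the two breaking bonds have come 67% of their way at the saddle point; the 294 steps of its class computed alike show a median of 68%, eight of ten between 66% and 73%: this step lies at the lower edge of that span, within a point of its end. Halved at the median of their reaction energies, +19.0 kcal/mol, these steps show a median of 67% at the saddle points of the less uphill half and of 72% in the other half: in this class the bonds have come less far at the saddle points of the less uphill steps; this step is of the more uphill half. The 116 classes computed alike, cut in three by their median reaction energies: in the most downhill third (-107.7 kcal/mol to -31.9 kcal/mol) the classes' saddle points lie at a median of 27%, in the middle third at 40%, in the third at the uphill end (-6.0 kcal/mol to +37.8 kcal/mol) at 51%; this step's class, at +19.0 kcal/mol, is of the last third; for related steps textbooks know this direction, the more downhill the earlier the saddle point, as the Hammond postulate. In 80 of every 100 steps of this step's class the bond that stands in O3-C1's place is further along at the saddle point than the one in C1-C10's, in 0 the other way round; in 20 the two are level or no call can be made; in this step O3-C1 is the further along. On a next step of this step's class allow for 5 points to either side of the class's median: eight of ten or more of its steps lie within that; less far the less uphill that next step is.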